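Look at the two structures with me, `C=CC(C)(C)C=C=O` and `C=CC(=O)C=C(C)C`, and begin where the forecaster began. The forecaster pictured a vinyl group handed from one terminus of a three-carbon unit to the other. It reasoned that the vinyl group would bridge both termini at the transition state.

What do the drawings themselves say? In the reactant `C=[CH:6][C:8](C)(C)[CH:9]=[C:7]=O`, C6 is the inner carbon of the vinyl group, and it is bonded to C8, the carbon with two methyl groups. C8 is bonded to C9, and C9 is doubly bonded to C7, which in turn carries a doubly bonded oxygen. In the product `C=[CH:6][C:7](=O)[CH:9]=[C:8](C)C`, C6 is bonded to C7. So C8-C6 breaks and C7-C6 forms. C7-C9 drops to a single bond, and C8-C9 rises to a double bond. The four reacting atoms C6, C7, C9 and C8 make up a ring of four at the saddle point.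

How did the forecaster get from there to a barrier? The forecaster reasoned that the two methyl groups would make the C8-C6 bond cheaper to loosen. It thought that C7 would readily accept a new carbon-carbon bond. The forecaster judged the product to be the more stable side, so it expected help from the energy of reaction. Against that, the forecaster argued that a bridged arrangement over two carbons one atom apart would cost real energy. Its barrier guess was meant to balance these two thoughts.

And the geometry? The forecaster expected both partial bonds to be long and close to equal, with the breaking one expected to be slightly the shorter. The forecaster concluded that the transition state would be central.

Now to the calculation, and you need the conventions before any number. For the energies, the level is B3LYP-D3/TZVP in the gas phase and the energies are given in electronic energy, unless something else is named; a barrier is counted from the reactant as the data set optimised it on its own. The RGD1 data set reports no path followed from this saddle point at a DFT level; it assigned the saddle point to this reaction with a trained classifier; the energies, at B3LYP-D3/TZVP, are the set's own, and the bond orders and charges are ours, at B3LYP-D3(BJ)/def2-SVP on the set's geometries. The data set lists this step in the opposite direction: the side told here as the reactant is the one that it lists as the product, and the barrier told here is counted from the data set's own energies of the saddle point and of that side. For the bonding, charges are IAO charges and bond orders are Wiberg bond orders in the IAO basis, at B3LYP-D3(BJ)/def2-SVP on the data set's geometries.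

Take the geometry of the saddle point to begin with. The calculation gives lengths of 1.91 Å for C8-C6 and 1.69 Å for C7-C6 at the transition state. How much bonding goes with those distances? The calculation finds C8-C6 with a bond order of 0.52 and C7-C6 with a bond order of 0.70. The two bonds of the frame show up as C7-C9 with a bond order of 1.40 and C8-C9 with a bond order of 1.19. On how far each has come: C8-C6 stands at 47% of its change in bond order, and C7-C6 stands at 69% of its change in bond order. As an average, on average the two forming and breaking bonds stand at 58% of their change in bond order. Where does the charge sit? The calculation puts a charge of -0.18 e on C6, a charge of 0.33 e on C7 and a charge of 0.16 e on C8.

How high is the climb? The calculation gives a barrier of 63.0 kcal/mol in electronic energy at B3LYP-D3/TZVP in the gas phase (above the reactant as the data set optimised it on its own). Between the two sides it gives a -10.7 kcal/mol reaction energy in electronic energy at B3LYP-D3/TZVP in the gas phase (between the molecules of the two sides, each as the data set optimised it on its own). For the way back it gives a reverse barrier of 73.7 kcal/mol in electronic energy at B3LYP-D3/TZVP in the gas phase (above the product as the data set optimised it on its own).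

That leaves you the verdicts, item by item. On the look of the saddle point: the blind forecast that the transition state would be central holds: this is a central transition state. On the breaking bond: the blind forecast of 2.10 Å for C8-C6 at the transition state was 0.19 Å too long. On the forming bond: the forecast of 2.20 Å for C7-C6 was 0.51 Å too long. On the height: the blind forecast of 33.0 kcal/mol for the barrier in electronic energy at B3LYP-D3/TZVP in the gas phase (above the reactant as the data set optimised it on its own) was 30.0 kcal/mol too low.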